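The step as drawn is `CCC[C:9](=[O:6])[CH2:2][SiH:1](C)C>>CCC[C:9]([O:6][SiH:1](C)C)=[CH2:2]`. In the reactant, the silicon atom Si1 carries a hydrogen and two methyl groups and sits on the methylene carbon C2. C2 is bonded to the carbonyl carbon C9, which also bears a propyl chain and the oxygen O6. The step drawn here, read from left to right, is a 1,3-shift of a silyl group from carbon to oxygen. Si1-O6 forms, Si1-C2 breaks, C2-C9 rises to a double bond and C9-O6 drops to a single bond.

The forecaster pictured a cyclic transition state with a pentacoordinate silicon bridging C2 and O6. The oxygen lone pairs should donate into silicon as the new bond develops, which should ease the crossing. The forecaster also expected a cost from the cyclic geometry, from stretching the carbon-silicon bond and from turning the carbonyl toward an enolate. For the overall energy, the forecaster argued that the new silicon-oxygen bond would outweigh the lost silicon-carbon bond. That gain would also have to pay for the uphill exchange of a carbon-oxygen double bond for a carbon-carbon double bond and a carbon-oxygen single bond. The product should therefore lie clearly below the reactant.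

Energies now enter, and the level is ωB97M-V/def2-TZVP//B3LYP-D3(BJ)/def2-SVP in the gas phase and the energies are given in electronic energy, unless something else is named; a barrier is counted from the reactant at its lowest located minimum. The calculation gives a 30.8 kcal/mol barrier in electronic energy above the reactant at its lowest located minimum at ωB97M-V/def2-TZVP//B3LYP-D3(BJ)/def2-SVP in the gas phase. For the height of this step, the blind forecast of 27.0 kcal/mol for the barrier in electronic energy above the reactant at its lowest located minimum at ωB97M-V/def2-TZVP//B3LYP-D3(BJ)/def2-SVP in the gas phase came out 3.8 kcal/mol too low.

Zero-point energy leads to a 30.1 kcal/mol barrier in electronic energy with zero-point energy above the reactant at its lowest located minimum at ωB97M-V/def2-TZVP//B3LYP-D3(BJ)/def2-SVP in the gas phase. Enthalpy comes next, with a 29.6 kcal/mol barrier in enthalpy above the reactant at its lowest located minimum at ωB97M-V/def2-TZVP//B3LYP-D3(BJ)/def2-SVP in the gas phase. The harmonic treatment then shows a 31.3 kcal/mol barrier in free energy (harmonic, 1 atm) above the reactant at its lowest located minimum at ωB97M-V/def2-TZVP//B3LYP-D3(BJ)/def2-SVP in the gas phase. The treatment of low modes after Grimme places each vibration's entropy between that of a harmonic oscillator and that of a free rotor, closer to the rotor the softer the vibration, while zero-point energy and enthalpy stay harmonic. That treatment yields a 30.9 kcal/mol barrier in free energy (low modes after Grimme, 1 atm) above the reactant at its lowest located minimum at ωB97M-V/def2-TZVP//B3LYP-D3(BJ)/def2-SVP in the gas phase. For the low-mode treatment, a change of standard state leads to a 30.9 kcal/mol barrier in free energy (low modes after Grimme, 1 M) above the reactant at its lowest located minimum at ωB97M-V/def2-TZVP//B3LYP-D3(BJ)/def2-SVP in the gas phase.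

The same structures also serve for other methods: on the geometries optimised at B3LYP-D3(BJ)/def2-SVP, the saddle point's and those of the minima on both sides, the barrier in electronic energy above the reactant at its lowest located minimum in the gas phase comes to 34.5 kcal/mol at B3LYP-D3(BJ)/def2-SVP, 33.4 kcal/mol at M06-2X/6-31G(d), 36.9 kcal/mol at ωB97X-D/6-311+G(d,p), 36.0 kcal/mol at ωB97X-D/def2-SVP and 30.8 kcal/mol at ωB97M-V/def2-TZVP.

Solvent models come last, and going from the gas phase to the SMD (solvation model based on density) continuum model of acetonitrile at B3LYP-D3(BJ)/def2-SVP, in electronic energy, raises the barrier, counted from the reactant at its lowest located minimum, by 1.1 kcal/mol. For the second solvent, going from the gas phase to the SMD (solvation model based on density) continuum model of toluene at B3LYP-D3(BJ)/def2-SVP, in electronic energy, moves the barrier, counted from the reactant at its lowest located minimum, by 0.7 kcal/mol, which counts as about the same.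

The step leads to the product. The path has a -8.8 kcal/mol reaction energy in electronic energy between the minima at the two ends of the path at ωB97M-V/def2-TZVP//B3LYP-D3(BJ)/def2-SVP in the gas phase. The blind forecast of -14.0 kcal/mol for the reaction energy in electronic energy between the separate, relaxed molecules of the two sides at ωB97M-V/def2-TZVP//B3LYP-D3(BJ)/def2-SVP in the gas phase came out 5.3 kcal/mol too low.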